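`O=[C:7]=[CH:8]Cl.COC(=O)OC[CH:4]=[O:9]>>COC(=O)OC[C@H:4]1[C@H:8](Cl)[C:7](=O)[O:9]1`

`O=[C:7]=[CH:8]Cl.CC(C)(C)C[CH:4]=[O:9]>>CC(C)(C)C[C@H:4]1[C@H:8](Cl)[C:7](=O)[O:9]1`

The two reactions drawn here belong to one class: read from left to right, each is a [2+2] cycloaddition of a ketene with a carbonyl compound to a beta-lactone.

Same in the methoxycarbonyloxy member and the tert-butyl member: the ketene partner, chloroketene. C7 is double-bonded to its oxygen and to C8, and C8 carries chlorine and one hydrogen. The other partner is an aldehyde in both, with carbonyl carbon C4, its oxygen O9, one hydrogen on C4 and a methylene carbon attached to C4. The bond changes are shared as well. C8-C4 forms, and C7-O9 forms. C8-C7 drops to a single bond, and C4-O9 drops to a single bond. No bond breaks outright.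

The one changed group hangs on that methylene carbon. In the methoxycarbonyloxy member it is the methoxycarbonyloxy group, bonded to the methylene carbon through an oxygen atom; in the tert-butyl member it is the tert-butyl group, bonded through its quaternary carbon. So the group sits one atom further off than the atom next to C4, with the methylene carbon between them.

Each product is a four-membered lactone ring. The ring runs C4, C8, C7, O9 and back to C4. C7 keeps its carbonyl oxygen outside the ring, C8 keeps chlorine and hydrogen, and C4 keeps its hydrogen and the methylene carbon with the changed group.

Which barrier is the lower is said only for gaps over 1.0 kcal/mol; both members' barriers are counted from the separated molecules; no structure is optimised anew in the solvent model: the geometries are the gas-phase ones; all barriers here are electronic energies from one level, B3LYP-D3(BJ)/def2-SVP.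

In the gas phase the calculation gives 11.8 kcal/mol for the methoxycarbonyloxy member and 10.8 kcal/mol for the tert-butyl member: the two lie 1.0 kcal/mol apart, too close to call.

The methoxycarbonyloxy member's barrier stands at 14.6 kcal/mol and the tert-butyl member's at 9.2 kcal/mol in a conductor-like polarizable continuum model of acetonitrile; between the two lies a gap of 5.4 kcal/mol, the tert-butyl member being the lower.

Going from the gas phase to the conductor-like model of acetonitrile, the barrier of the methoxycarbonyloxy member moves by +2.8 kcal/mol, that of the tert-butyl member by -1.6 kcal/mol; the gap between the two, counted as the tert-butyl member's barrier less the methoxycarbonyloxy member's, changes from -1.0 kcal/mol to -5.4 kcal/mol, by 4.4 kcal/mol.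

Over 455 counted pairs, made of 355 reactions of this class, barriers move by 0.9 kcal/mol in the median, gaps by 0.7 kcal/mol, each taken without its sign; in eight of ten pairs the gap moves by 1.5 kcal/mol at most; where the gap is called in the gas phase, in 332 pairs, the order holds in the conductor-like model of acetonitrile in 306, turns in 5 and is too close to call in 21; this pair is one of those counted.

Where a further pair of the class comes in, the gap in the gas phase stands for the gap in the conductor-like model of acetonitrile, give or take 1.5 kcal/mol in eight cases of ten; against a gap's 0.7 kcal/mol, a barrier's own median move is 0.9 kcal/mol: more, but not twice as much; the 1.5 kcal/mol comes from the spread of the gaps' moves and says nothing of the error of the continuum model.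

This pair's own move of the gap, 4.4 kcal/mol, lies beyond the 1.5 kcal/mol that covers eight cases of ten; and an order that cannot be called in the gas phase is called in the conductor-like model of acetonitrile: the lower barrier is the tert-butyl member's.

How often such an estimate holds was counted on some computed cases of the class; for further cases it may hold less often.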